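The enol `O[CH:2]=[CH2:5]` carries a hydroxyl group on C2, and its other alkene carbon, C5, is a methylene end. The imine `CC(C)(C)/[CH:9]=[N:7]/[H]` carries a tert-butyl group on C9; that same carbon holds one hydrogen, H9, and N7 holds another, H7. Reading across to the products, ethanol `[CH3:5][CH2:2]O` and the nitrile `CC(C)(C)[C:9]#[N:7]`, H9 has to leave C9 for C2, and H7 has to leave N7 for C5. Two bonds break, C9-H9 and N7-H7, and two form, C2-H9 and C5-H7. C2-C5 drops to a single bond, and C9-N7 is drawn as the triple bond of the nitrile. The hydroxyl and tert-butyl groups stand outside these changes as drawn.

At the saddle point the reacting atoms form a ring of six atoms, running C2, H9, C9, N7, H7, C5. This saddle point and the minima on both sides were optimised at B3LYP-D3(BJ)/def2-SVP in the gas phase, and each of the two other levels is a single point on those geometries. How high is the barrier at the level of the geometries? What does each single point give for this saddle point? Energies are given in electronic energy at B3LYP-D3(BJ)/def2-SVP in the gas phase, unless something else is named, and a barrier is counted from the separated molecules. The calculation finds for this step a 30.7 kcal/mol barrier in electronic energy above the separated molecules at B3LYP-D3(BJ)/def2-SVP in the gas phase. With the same basis set, the first single point yields a 35.4 kcal/mol barrier in electronic energy above the separated molecules at B3LYP/def2-SVP//B3LYP-D3(BJ)/def2-SVP in the gas phase. With another functional and another basis set, the second single point brings a 39.7 kcal/mol barrier in electronic energy above the separated molecules at M06-2X/def2-TZVP//B3LYP-D3(BJ)/def2-SVP in the gas phase.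

What of the whole step, from enol and imine to ethanol and nitrile? At the level of the geometries, the step has a reaction energy in electronic energy between the separate, relaxed molecules of the two sides at B3LYP-D3(BJ)/def2-SVP in the gas phase that comes to -14.0 kcal/mol. The first single point gives a reaction energy in electronic energy between the separate, relaxed molecules of the two sides at B3LYP/def2-SVP//B3LYP-D3(BJ)/def2-SVP in the gas phase that comes to -14.8 kcal/mol. The second single point gives a reaction energy in electronic energy between the separate, relaxed molecules of the two sides at M06-2X/def2-TZVP//B3LYP-D3(BJ)/def2-SVP in the gas phase that comes to -17.8 kcal/mol.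

How far does each single point stand from the level of the geometries for the barrier? For the first of them, set against B3LYP-D3(BJ)/def2-SVP, B3LYP/def2-SVP//B3LYP-D3(BJ)/def2-SVP raises the barrier, counted from the separated molecules, by 4.7 kcal/mol, both in electronic energy in the gas phase. For the second, set against B3LYP-D3(BJ)/def2-SVP, M06-2X/def2-TZVP//B3LYP-D3(BJ)/def2-SVP raises the barrier, counted from the separated molecules, by 9.0 kcal/mol, both in electronic energy in the gas phase.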